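Two bonds have to be made in `CC[C:7]#[N+:3][C-:2](C)C.CCC[C:9]#[N:5]>>CCC[C:9]1=[N:5][C:2](C)(C)[N:3]=[C:7]1CC`: C7-C9 and C2-N5. Nothing in the drawing breaks outright, yet C9-N5 and N3-C7 are each a triple bond on the left and a double bond on the right.

As drawn, from left to right, this step is a 1,3-dipolar cycloaddition of a nitrile ylide to a cyano group.

Partner A is `CC[C:7]#[N+:3][C-:2](C)C`, which bears C2, N3 and C7, and partner B is `CCC[C:9]#[N:5]`, which bears N5 and C9. In partner A, N3 links C7 and C2; C7 carries an ethyl group and C2 two methyl groups. In partner B, N5 is bound to C9, which carries a propyl group. C7 meets C9 and C2 meets N5, so the two molecules are joined at both ends. The product is a five-membered ring.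

Is there an intermediate between the two ends of the path? Here the path runs in one stage.

How long are the forming bonds at the saddle point? The optimised structure has C7-C9 at 2.25 Å and C2-N5 at 2.43 Å at the transition state. The ring closes with C7-C9 at 1.50 Å at the product end of the path and C2-N5 at 1.47 Å.

How far has each bond come in order? Bond orders are Wiberg bond orders in the IAO basis and charges are IAO charges, at B3LYP-D3(BJ)/def2-SVP. C7-C9 has made 27% of its change in bond order at the transition state, and C2-N5 has made 16% of its change in bond order. Among the bonds already in place, the structure has a C9-N5 bond order of 2.60 and an N3-C2 bond order of 1.50.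

Where does that place the saddle point between the two ends? On average the two forming bonds stand at 21% of their change in bond order, and this is an early transition state.

Which partner gives electrons? Partner A has given up 0.19 e of charge at the transition state, and partner B has taken up 0.19 e of charge at the transition state. On the orbital side, the gap from the HOMO of partner B to the LUMO of partner A at B3LYP-D3(BJ)/def2-SVP, 9.1 eV, is larger than the gap from the HOMO of partner A to the LUMO of partner B at B3LYP-D3(BJ)/def2-SVP, 5.5 eV.

What does it cost to bend each partner into shape? Unless something else is named, an energy here is an electronic energy at B3LYP-D3(BJ)/def2-TZVP on geometries from B3LYP-D3(BJ)/def2-SVP in the gas phase and a barrier is counted from the separated molecules. Partner A needs, as computed, 10.1 kcal/mol of electronic energy to distort partner A into its transition-state shape at B3LYP-D3(BJ)/def2-SVP in the gas phase. Partner B needs 7.1 kcal/mol of electronic energy to distort partner B into its transition-state shape at B3LYP-D3(BJ)/def2-SVP in the gas phase. Their contact brings an electronic interaction energy of -16.9 kcal/mol between the two distorted partners at the transition state at B3LYP-D3(BJ)/def2-SVP in the gas phase.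

How high is the climb? The calculation finds a barrier of 2.9 kcal/mol at B3LYP-D3(BJ)/def2-TZVP//B3LYP-D3(BJ)/def2-SVP in the gas phase, in electronic energy, above the separated molecules.

Where does the step end? In the calculation, it ends with a -55.3 kcal/mol reaction energy at B3LYP-D3(BJ)/def2-TZVP//B3LYP-D3(BJ)/def2-SVP in the gas phase, in electronic energy, between the separate, relaxed molecules of the two sides. For steps of this kind the more reliable ωB97M-V/def2-TZVP puts the reaction energy about 9 kcal/mol lower than B3LYP-D3(BJ)/def2-TZVP does, which would make it about -64 kcal/mol for this step.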